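`C[C:10](C1CCC1)=[CH2:5].C[C:6](=[O:9])[O:4][OH:7]`

Let us begin with what is drawn on the board. C10 carries a methyl group and a cyclobutyl group and is double-bonded to C5, a bare methylene end. In the other partner, C6 carries a methyl group, the carbonyl oxygen O9 and the oxygen O4, and O4 is joined to O7, which bears H7. We write the whole step out as `C[C:10](C1CCC1)=[CH2:5].C[C:6](=[O:9])[O:4][OH:7]>>C[C@:10]1(C2CCC2)[CH2:5][O:7]1.C[C:6]([OH:9])=[O:4]`.

The step drawn here, read from left to right, is an epoxidation of an alkene by a peracid (the Prilezhaev reaction).

Reading the two sides against each other, we see that three bonds form: C5-O7, C10-O7 and H7-O9. Two bonds break: O7-H7 and O7-O4. In the drawing, C5-C10 drops to a single bond, C6-O9 drops to a single bond, and O4-C6 rises to a double bond.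

What would one expect from these structures alone? The forecaster reasoned that all of these changes would pass through a single transition state, so the path should run in one stage. The forecaster reasoned that the methyl and cyclobutyl groups would push electron density into the double bond, which should lower the barrier. It reasoned that C10 would carry partial positive charge better than C5, so the electrophilic O7 should bond to C10 early on; that inference is mistaken, since an electrophile tends to bond first to the other carbon, here C5, leaving the charge on C10. The forecaster expected H7 to stay on O7 until the transition state was passed, so C10-O7 should change ahead of O7-H7. The forecaster expected an early transition state for so exothermic a step, and it pictured the forming carbon-oxygen bonds as still long.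

Now we follow the path from the reactant end, and we fix our terms as we go. Unless the sentence names something else, read every energy as electronic energy at B3LYP-D3(BJ)/def2-SVP in the gas phase and every barrier as measured from the complex of the two partners. By bond order is meant the Wiberg bond order in the IAO basis.

We put a finger on O7 and the atoms around it: C5, C10, O4 and H7. 23% of the way along the stretch of the path in which the bonds change, the electronic energy at B3LYP-D3(BJ)/def2-SVP in the gas phase lies 15.0 kcal/mol above the complex of the two partners; C5-O7 measures 2.16 Å (bond order 0.22), C10-O7 measures 2.30 Å (0.15), H7-O9 measures 1.69 Å (0.12), O7-H7 measures 1.00 Å (0.74), O7-O4 measures 1.73 Å (0.65).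

Where does the transition state lie? The transition state lies at 34% of the stretch of the path in which the bonds change. The blind forecast that the transition state would be early holds: judged by how far the bond changes have come at the transition state, 25% on average (under 40% early, over 60% late), the transition state is early; the per cent of the stretch says where it lies on the way, which is another measure.

How high is the climb? The calculation gives a 25.4 kcal/mol barrier in electronic energy above the complex of the two partners at ωB97M-V/def2-TZVP//B3LYP-D3(BJ)/def2-SVP in the gas phase. Beside it stands a 16.2 kcal/mol barrier in electronic energy above the complex of the two partners at B3LYP-D3(BJ)/def2-SVP in the gas phase. The blind forecast of 13.0 kcal/mol for the barrier in electronic energy above the complex of the two partners at B3LYP-D3(BJ)/def2-SVP in the gas phase turned out 3.2 kcal/mol too low.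

Do the bonds change together or one after the other? Along the path O7-H7 lags behind O7-O4. Turning to C5-O7, along the path O7-H7 lags behind C5-O7. Along the path H7-O9 and O7-H7 change together. The blind forecast that C10-O7 would change before O7-H7 along the path has the numbers leaning its way: early in the stretch they put C10-O7 ahead, though not by enough on every measure for a firm call. For the overall shape of the path, the forecast that the path would run in one stage holds: along the path the bonds change in one stage.

We turn now to H7 and its two oxygens, O7 and O9. 98% of the way along the stretch of the path in which the bonds change, the electronic energy at B3LYP-D3(BJ)/def2-SVP in the gas phase lies 30.9 kcal/mol below the complex of the two partners; C5-O7 measures 1.44 Å (bond order 0.94), C10-O7 measures 1.70 Å (0.75), H7-O9 measures 1.01 Å (0.69), O7-H7 measures 1.59 Å (0.17), O7-O4 measures 2.37 Å (0.02).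

From the point at 98% of that stretch the energy has 25.4 kcal/mol yet to fall to the minimum at the product end of the path. The calculation gives a -56.3 kcal/mol reaction energy in electronic energy between the minima at the two ends of the path at B3LYP-D3(BJ)/def2-SVP in the gas phase.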